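The reactant `[H]/N=[C:6]1/[N:4]=[C:2](C)O[C:5]1=C` is a ring of five atoms as drawn. C2 carries a methyl group and lies between N4 and the ring oxygen. C5 lies on the other side of that oxygen and carries a methylene group outside the ring. C6, between C5 and N4, carries an imine nitrogen with its hydrogen.

What has to change to reach `C=[C:5]1O[C:2]1(C)[N:4]=[C:6]=N`? C2-C5 forms, and with the oxygen that already joins these two carbons a ring of three atoms closes. C5-C6 breaks, so C6 stays attached through N4 alone. C2-N4 drops to a single bond, and C6-N4 rises to a double bond. The methyl group remains on C2 and the methylene group on C5.

What shape does the passage take? At the saddle point the reacting atoms C2, N4, C6 and C5 form a ring of four atoms.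

How high is the barrier, and what does the answer depend on? A convention comes before any energy: the level is B3LYP-D3(BJ)/def2-SVP in the gas phase and the energies are given in electronic energy, unless something else is named; a barrier is counted from the minimum at the reactant end of the path. The saddle point and the minima on both sides were optimised at B3LYP-D3(BJ)/def2-SVP, and each of the other levels is a single point on those geometries.

What does each level give for the climb? In the calculation, with the saddle point and the minima on both sides kept as optimised at B3LYP-D3(BJ)/def2-SVP, the barrier in electronic energy above the minimum at the reactant end of the path in the gas phase comes to 92.4 kcal/mol at B3LYP-D3(BJ)/def2-SVP, 91.5 kcal/mol at M06-2X/def2-TZVP and 92.5 kcal/mol at ωB97M-V/def2-TZVP.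

What separates the two ends of the path? The geometry's own level yields a reaction energy in electronic energy between the minima at the two ends of the path at B3LYP-D3(BJ)/def2-SVP in the gas phase that comes to 39.2 kcal/mol. The single points with the next level lead to a reaction energy in electronic energy between the minima at the two ends of the path at M06-2X/def2-TZVP//B3LYP-D3(BJ)/def2-SVP in the gas phase that comes to 37.5 kcal/mol. The remaining level has a reaction energy in electronic energy between the minima at the two ends of the path at ωB97M-V/def2-TZVP//B3LYP-D3(BJ)/def2-SVP in the gas phase that comes to 39.5 kcal/mol.

How does the barrier of each single-point level stand against that of the geometry's own level? For the one taken up after it, set against B3LYP-D3(BJ)/def2-SVP, M06-2X/def2-TZVP//B3LYP-D3(BJ)/def2-SVP moves the barrier, counted from the minimum at the reactant end of the path, by 0.9 kcal/mol, which counts as about the same, both in electronic energy in the gas phase. For the other, set against B3LYP-D3(BJ)/def2-SVP, ωB97M-V/def2-TZVP//B3LYP-D3(BJ)/def2-SVP moves the barrier, counted from the minimum at the reactant end of the path, by 0.1 kcal/mol, which counts as about the same, both in electronic energy in the gas phase.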